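Bonds to track in `C[C:6](=[O:8])[O:1][C@@H:2](c1ccc(C#N)cc1)[CH3:3]>>C[C:6]([OH:8])=[O:1].N#Cc1ccc([CH:2]=[CH2:3])cc1`: H3-O8 forms, H3-C3 breaks, C2-O1 breaks.

The step drawn here, read from left to right, is an ester pyrolysis (syn elimination of an acid from a carboxylic or carbonic ester).

Reading the drawing, for later me: C2 carries the ester oxygen O1, one hydrogen, the methyl carbon C3 and the benzene ring with its cyano group para to C2. H3 starts on C3, and O8 is the carbonyl oxygen on C6, so H3 has to travel from carbon to oxygen. C3-C2 rises to a double bond, O1-C6 rises to a double bond, and C6-O8 drops to a single bond. The reacting atoms H3, C3, C2, O1, C6 and O8 form a ring of six atoms at the transition state. One reactant goes in and two products come out.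

Open questions. How high is this saddle point above the ester? And what do I actually mean by "the barrier"? One saddle point can carry several correct numbers, so each number needs its kind of energy attached. Does each correction to the bare energy move the number, and in which direction? Does the treatment of low modes matter here? Does the standard state?

Convention for these notes: unless something else is named, an energy here is an electronic energy at ωB97M-V/def2-TZVP on geometries from B3LYP-D3(BJ)/def2-SVP in the gas phase, and a barrier is counted from the reactant at its lowest located minimum.

Start with the bare electronic energy, where the calculation gives a barrier of 50.7 kcal/mol in electronic energy above the reactant at its lowest located minimum at ωB97M-V/def2-TZVP//B3LYP-D3(BJ)/def2-SVP in the gas phase.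

Next kind on the ladder is zero-point energy, which brings a barrier of 46.3 kcal/mol in electronic energy with zero-point energy above the reactant at its lowest located minimum at ωB97M-V/def2-TZVP//B3LYP-D3(BJ)/def2-SVP in the gas phase.

Enthalpy is the next rung, and here the climb comes out as a barrier of 46.3 kcal/mol in enthalpy above the reactant at its lowest located minimum at ωB97M-V/def2-TZVP//B3LYP-D3(BJ)/def2-SVP in the gas phase.

Then free energy, with every mode treated as harmonic: the saddle point stands at a barrier of 45.3 kcal/mol in free energy (harmonic, 1 atm) above the reactant at its lowest located minimum at ωB97M-V/def2-TZVP//B3LYP-D3(BJ)/def2-SVP in the gas phase.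

Written as a shift from the bare energy, going from electronic energy to free energy (harmonic, 1 atm) at B3LYP-D3(BJ)/def2-SVP in the gas phase lowers the barrier, counted from the reactant at its lowest located minimum, by 5.4 kcal/mol.

Now the low modes, handled after Grimme, which gives a barrier of 46.1 kcal/mol in free energy (low modes after Grimme, 1 atm) above the reactant at its lowest located minimum at ωB97M-V/def2-TZVP//B3LYP-D3(BJ)/def2-SVP in the gas phase.

As a shift, going from electronic energy to free energy (low modes after Grimme, 1 atm) at B3LYP-D3(BJ)/def2-SVP in the gas phase lowers the barrier, counted from the reactant at its lowest located minimum, by 4.6 kcal/mol.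

That leaves the standard state. The standard state of a free energy for a dissolved species is the reference concentration at which every species is counted, in place of a reference pressure for a gas.

With that reference, the harmonic treatment comes to a barrier of 45.3 kcal/mol in free energy (harmonic, 1 M) above the reactant at its lowest located minimum at ωB97M-V/def2-TZVP//B3LYP-D3(BJ)/def2-SVP in the gas phase.

The Grimme treatment, on the same reference, comes to a barrier of 46.1 kcal/mol in free energy (low modes after Grimme, 1 M) above the reactant at its lowest located minimum at ωB97M-V/def2-TZVP//B3LYP-D3(BJ)/def2-SVP in the gas phase.

Where does the step lead? It ends at `CC(=O)O` and `C=Cc1ccc(C#N)cc1`.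

The step shows a reaction energy in electronic energy between the minima at the two ends of the path at ωB97M-V/def2-TZVP//B3LYP-D3(BJ)/def2-SVP in the gas phase that comes to 9.4 kcal/mol.

It also has a reaction energy in electronic energy between the minima at the two ends of the path at B3LYP-D3(BJ)/def2-SVP in the gas phase that comes to 8.6 kcal/mol.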